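`C[C:1](=[O:9])[SiH2:3]c1ccc(F)cc1`

Start with what sits around the reacting atoms. The left-hand molecule is an acylsilane: C1 is a carbonyl carbon, double-bonded to O9, with a methyl group on one side and the silicon Si3 on the other. Si3 bears two hydrogens and a phenyl ring with a fluorine para to the silicon. The step as drawn is `C[C:1](=[O:9])[SiH2:3]c1ccc(F)cc1>>C[C:1][O:9][SiH2:3]c1ccc(F)cc1`.

The step drawn here, read from left to right, is a 1,2-shift of silicon from carbon to oxygen in an acylsilane.

The right-hand molecule is an isomer of the left-hand one, and neither side carries a formal charge. Its chain runs from the methyl group through C1 and O9 to Si3. Si3-O9 forms as a new bond, joining the silicon to an oxygen that has carbon as its one partner on the left. Si3-C1 breaks, so silicon and C1 share no bond on the right. C1-O9 drops to a single bond. O9 now has two single bonds, one to C1 and one to Si3. C1 ends up with two bonds and no hydrogen, one to the methyl carbon and one to O9, which makes it a carbene carbon as drawn.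

A single level serves throughout, B3LYP-D3(BJ)/def2-SVP in the gas phase, for geometries and harmonic frequencies too; each reaction energy is the difference between the reactant and the product, each at its lowest located minimum: what the product side has, less what the reactant side has; in this class one molecule becomes another; each species counts as an ideal gas at 1 atm, 298.15 K. A correction of -0.7 kcal/mol leads from this step's reaction energy of 32.6 kcal/mol in electronic energy to 31.9 kcal/mol in free energy. -0.1 kcal/mol is the entropy term by itself: with the count of molecules unchanged, translation carries over and rotation nearly so; the remaining -0.6 kcal/mol of the correction comes from zero-point energy and thermal enthalpy. Across all classes, over 14,077 computed steps in which one molecule becomes another (none larger than 26 non-hydrogen atoms), the correction has a median of 0.0 kcal/mol, and four in five lie between -1.7 kcal/mol and +2.8 kcal/mol; where no class is known, nothing is added to the electronic reaction energy; keep a margin of 2.8 kcal/mol. For the 105 steps counted in this class alone the correction has a median of -0.8 kcal/mol and spans -1.5 kcal/mol to -0.1 kcal/mol in four cases of five; this step's own correction lies inside that range. On a further step of the class the estimate of the reaction energy in free energy is its electronic reaction energy less 0.8 kcal/mol, give or take 0.7 kcal/mol (how far that range reaches from its median); neither margin says how accurate a reaction energy is at this level: each measures the spread of the correction. Worked on this step, the rule by the count of molecules keeps 32.6 kcal/mol; computed: 31.9 kcal/mol; 0.7 kcal/mol apart, inside the count's margin of 2.8 kcal/mol. With the class known, 32.6 kcal/mol less 0.8 kcal/mol comes to 31.8 kcal/mol, which leaves 0.1 kcal/mol to the computed 31.9 kcal/mol, inside the class's margin of 0.7 kcal/mol; here the class's rule comes nearer.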